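`CS(=O)(=O)[N:4]=[N+:2]=[N-:5].C[C:6](CO)=[CH2:7]`

Notes to self on this step, structures first. Two molecules stand on the left. In the first, a methanesulfonyl group sits on N4, one end of the azide chain; N2 is the middle atom and carries the formal plus charge, and N5, the other end, carries the formal minus charge. In the second, the alkene carbons are C6 and C7: C6 bears a methyl group and a hydroxymethyl group, and C7 is a methylene end with two hydrogens and nothing else on it. The whole step as drawn: `CS(=O)(=O)[N:4]=[N+:2]=[N-:5].C[C:6](CO)=[CH2:7]>>CS(=O)(=O)[N:4]1[N:2]=[N:5][C@@:6](C)(CO)[CH2:7]1`. The step drawn here, read from left to right, is a 1,3-dipolar cycloaddition of an azide to an alkene.

Reading across the arrow, two bonds form, N4-C7 and N5-C6. So the nitrogen with the sulfonyl group gets tied to the methylene end, and N5 gets tied to the carbon with the two substituents. C7-C6 drops to a single bond, and N4-N2 drops to a single bond as well. The product is drawn as a five-membered ring with both formal charges gone. C6 is now a stereocentre, its four different neighbours being the methyl group, the hydroxymethyl group, C7 and N5. The bonds to the sulfonyl, methyl and hydroxymethyl groups are drawn unchanged.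

Two conventions for reading the numbers. What follows is electronic energy at B3LYP-D3(BJ)/def2-SVP in the gas phase, with each barrier counted from the complex of the two partners, wherever nothing else is named. Charges are IAO charges and bond orders are Wiberg bond orders in the IAO basis.

The pairs to watch along the path are N4 with C7 and N5 with C6. For those two pairs, the point at 24% of the stretch of the path in which the bonds change has an electronic energy at B3LYP-D3(BJ)/def2-SVP in the gas phase of 22.7 kcal/mol above the complex of the two partners, with 2.29 Å for N4-C7 (bond order 0.17), 2.35 Å for N5-C6 (0.17).

Where on the path does the transition state for N4-C7 and N5-C6 lie? The transition state lies at 40% of the stretch of the path in which the bonds change. How high does that transition state stand? In the calculation the climb comes out as a barrier of 24.9 kcal/mol above the complex of the two partners, in electronic energy at B3LYP-D3(BJ)/def2-SVP in the gas phase, and beside it stands a barrier of 28.5 kcal/mol above the complex of the two partners, in electronic energy at ωB97M-V/def2-TZVP//B3LYP-D3(BJ)/def2-SVP in the gas phase. How far have N4-C7 and N5-C6 come at the transition state? At the transition state the two forming bonds stand, on average, at 34% of their change in bond order; under 40% counts as early and over 60% as late, so it is early; the per cent of the stretch measures something else, the place on the way. The path runs in one stage.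

What lengths and bond orders do N4-C7 and N5-C6 show further down the path? The point at 75% of the stretch of the path in which the bonds change has an electronic energy at B3LYP-D3(BJ)/def2-SVP in the gas phase of 10.8 kcal/mol above the complex of the two partners, with 1.79 Å for N4-C7 (bond order 0.75), 1.81 Å for N5-C6 (0.73). At 75% of that stretch the path is not yet at its end: the energy there lies 28.8 kcal/mol above the minimum at the product end of the path. The calculation gives a reaction energy of -18.0 kcal/mol between the minima at the two ends of the path, in electronic energy at B3LYP-D3(BJ)/def2-SVP in the gas phase.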